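Notes to self, so I can pick this up later. Start at the reactant end of the path, with every bond as drawn on the left: `CC/[CH:8]=[N+:6](/C)[O-:5].C[C:1](C)=[CH:9]C(F)(F)F>>CC[C@H:8]1[N:6](C)[O:5][C:1](C)(C)[C@@H:9]1C(F)(F)F`.

On the first partner, C8 carries an ethyl group and one hydrogen and is double-bonded to N6. N6 carries a methyl group, the formal positive charge and O5, and O5 holds the formal negative charge. On the second partner, C1 carries two methyl groups and is double-bonded to C9, and C9 carries one hydrogen and the trifluoromethyl group.

Now read across the arrow. C8, N6 and O5 make a chain of three atoms, and C9 and C1 make a unit of two. Two bonds form, C8-C9 and O5-C1, and these tie the ends of the chain to the unit. The product as drawn holds a five-membered ring of three carbons, one nitrogen and one oxygen, with the nitrogen bonded to the oxygen. C8-N6 drops to a single bond, and C9-C1 drops to a single bond. In the product, N6 and O5 carry no formal charge. The drawing also fixes the configuration at C8 and at C9.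

The step drawn here, read from left to right, is a 1,3-dipolar cycloaddition of a nitrone to an alkene.

For these notes, the level is B3LYP-D3(BJ)/def2-SVP in the gas phase, the energies are given in electronic energy and a barrier is counted from the complex of the two partners, unless something else is named. Bond orders are Wiberg bond orders in the IAO basis.

The atoms to watch are C8 and C9, and O5 and C1. 1% into the stretch of the path in which the bonds change, the electronic energy at B3LYP-D3(BJ)/def2-SVP in the gas phase stands at 5.8 kcal/mol above the complex of the two partners; C8-C9 is 2.76 Å long (bond order 0.04), O5-C1 is 2.56 Å long (0.06).

Where does the transition state lie? The transition state lies at 51% of the stretch of the path in which the bonds change.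

And by bond order, how far have the two forming bonds come there? The two forming bonds have made 39% of their change in bond order at the transition state, on average: by that measure (under 40% early, over 60% late) it is early; where it lies on the way, in per cent of the stretch, is another measure.

How high does the transition state stand? The calculation gives a 16.0 kcal/mol barrier at B3LYP-D3(BJ)/def2-SVP in the gas phase, in electronic energy, above the complex of the two partners. Beside it stands a 19.4 kcal/mol barrier at ωB97M-V/def2-TZVP//B3LYP-D3(BJ)/def2-SVP in the gas phase, in electronic energy, above the complex of the two partners.

Do C8-C9 and O5-C1 change together or one after the other? Along the path C8-C9 and O5-C1 change together. Bond by bond, C8-C9 is half changed at 59% of the stretch of the path in which the bonds change, and O5-C1 is half changed at 59% of that stretch.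

And at the transition state itself, which of the two has come further? At the transition state, O5-C1 and C8-C9 are about equally far along. The path runs in one stage.

Past the barrier, look again at C8-C9 and O5-C1. 98% into the stretch of the path in which the bonds change, the electronic energy at B3LYP-D3(BJ)/def2-SVP in the gas phase stands at 10.0 kcal/mol below the complex of the two partners; C8-C9 is 1.65 Å long (bond order 0.90), O5-C1 is 1.56 Å long (0.84).

From the point at 98% of that stretch the energy has 9.1 kcal/mol yet to fall to the minimum at the product end of the path. The step comes with a reaction energy of -19.1 kcal/mol at B3LYP-D3(BJ)/def2-SVP in the gas phase, in electronic energy, between the minima at the two ends of the path.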